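Look at the groups on and around the reacting atoms in the step as drawn: `CC(=O)OC[C:2]1=[CH:8][CH2:3][CH2:5][CH:7]=[C:13]1C.Cl[C:9]#[CH:6]>>CC(=O)OC[c:2]1[cH:8][cH:3][cH:5][cH:7][c:13]1C.Cl[CH:9]=[CH2:6]`. The step drawn here, read from left to right, is a transfer of two hydrogens from a cyclohexadiene to an alkyne, drawn as one step.

What sits on the reacting atoms? On the left you have a cyclohexadiene whose ring holds six carbons. Its two double bonds, C2-C8 and C7-C13, are joined by the single bond C13-C2. C2 bears an acetoxymethyl group, an ester group linked through a methylene carbon, and C13 bears a methyl group. C3 and C5 are neighbouring ring methylene carbons, with C3 bonded to C8 and C5 bonded to C7. Each of them carries two hydrogens, among them H3 on C3 and H5 on C5. The other reactant is chloroacetylene: C9 bears the chlorine, C6 bears a hydrogen, and C6-C9 is the triple bond.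

What stands on the right? You find a benzene ring with the acetoxymethyl group on C2 and the methyl group on C13, and beside it chloroethene. Which bonds are new? Two: H3-C6 and H5-C9. Which are gone? H3-C3 and C5-H5. H3 passes from C3 to C6, and H5 passes from C5 to C9. C6 now carries two hydrogens, C9 carries the chlorine and one hydrogen, and C6-C9 is a double bond. In the ring, C3-C5, C3-C8, C5-C7 and C13-C2 gain double-bond character, while C2-C8 and C7-C13 become bonds of the benzene ring.

A reaction energy is the difference between the separate, relaxed molecules of the two sides; both levels are run on one set of geometries, from B3LYP-D3(BJ)/def2-SVP; all energies are electronic energies in the gas phase. For this step the calculation gives a reaction energy of -60.5 kcal/mol at B3LYP-D3(BJ)/def2-SVP and of -59.6 kcal/mol at B3LYP-D3(BJ)/def2-TZVP; that is a shift of +0.9 kcal/mol. Within the class, over 46 counted steps, the median shift is +0.9 kcal/mol, with eight of ten between +0.6 kcal/mol and +1.4 kcal/mol; this step, one of those counted, lies inside that span. As to a further step of the class, add 0.9 kcal/mol to the value at B3LYP-D3(BJ)/def2-SVP, and the result estimates that step's reaction energy at B3LYP-D3(BJ)/def2-TZVP, with a margin of 0.5 kcal/mol, as far as that span reaches from the median; what the margin covers is the shift's spread among the counted steps, not the error of either level; the margin, 0.5 kcal/mol, is more than half of the median's 0.9 kcal/mol: the rule tells which way the reaction energy shifts rather than by how much. Worked on this step, -60.5 kcal/mol plus 0.9 kcal/mol makes -59.6 kcal/mol: the value at B3LYP-D3(BJ)/def2-TZVP, to the tenth; the rule aside, 0.9 kcal/mol separates the value at B3LYP-D3(BJ)/def2-SVP from the value at B3LYP-D3(BJ)/def2-TZVP.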